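`CC(=O)[C:4]1=[CH:6][CH2:1][CH2:8][CH:10]=[C:11]1C.[CH:12]#[CH:3]`

An acetyl group sits on C4 and a methyl group on the neighbouring C11 of `CC(=O)[C:4]1=[CH:6][CH2:1][CH2:8][CH:10]=[C:11]1C`. The acetyl-bearing C4 stands two bonds from C1, and the methyl-bearing C11 stands two bonds from C8. C1 and C8 are methylene carbons bonded to each other; C1 bears H1 and C8 bears H8. The partner `[CH:12]#[CH:3]` carries only hydrogens on its carbons C12 and C3, which are joined by a triple bond. The reaction as drawn runs `CC(=O)[C:4]1=[CH:6][CH2:1][CH2:8][CH:10]=[C:11]1C.[CH:12]#[CH:3]>>CC(=O)[c:4]1[cH:6][cH:1][cH:8][cH:10][c:11]1C.[CH2:12]=[CH2:3]`. As drawn, from left to right, this step is a transfer of two hydrogens from a cyclohexadiene to an alkyne, drawn as one step. The bonds C1-H1 and C8-H8 break. The bonds H1-C12 and H8-C3 form. C1-C8 gains double-bond character, and C12-C3 goes from a triple bond to the double bond of `C=C`. The ring of `CC(=O)[c:4]1[cH:6][cH:1][cH:8][cH:10][c:11]1C` keeps the acetyl group on C4 and the methyl group on C11.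

How high is the saddle point between these two ends? From which point is that height counted, and what becomes of the number when the starting point, the method or the surrounding medium changes? The setting, unless another is named: electronic energy, ωB97M-V/def2-TZVP//B3LYP-D3(BJ)/def2-SVP, the gas phase, with a barrier measured from the separated molecules. In the calculation, the step has a barrier that comes to 34.1 kcal/mol in electronic energy above the separated molecules at ωB97M-V/def2-TZVP//B3LYP-D3(BJ)/def2-SVP in the gas phase.

What becomes of the height once the two molecules have come together? The same saddle point then has a barrier that comes to 37.4 kcal/mol in electronic energy above the complex of the two partners at ωB97M-V/def2-TZVP//B3LYP-D3(BJ)/def2-SVP in the gas phase. How far apart do the two zeros lie for the method that supplied the geometries? Counted from the complex of the two partners the barrier in electronic energy at B3LYP-D3(BJ)/def2-SVP in the gas phase is 4.3 kcal/mol higher than counted from the separated molecules. The depth of the complex is no sharp number here: in a double-zeta basis close partners borrow each other's basis functions, and that lowers both the complex and the transition state by a few kcal/mol against the separated molecules.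

The method is the next variable, with every structure held fixed and only the energy evaluated anew. What does each method give for this one saddle point? Level after level on the same structures (the saddle point and the minima on both sides, from B3LYP-D3(BJ)/def2-SVP), the barrier in electronic energy above the separated molecules in the gas phase reads 22.9 kcal/mol at B3LYP-D3(BJ)/def2-SVP, 33.3 kcal/mol at M06-2X/6-311+G(d,p), 20.1 kcal/mol at PBE0-D3(BJ)/def2-SVP, 23.2 kcal/mol at PBE0-D3(BJ)/def2-TZVP and 34.1 kcal/mol at ωB97M-V/def2-TZVP. Each of the other methods can also be set against the one that produced the geometries. Going from B3LYP-D3(BJ)/def2-SVP to M06-2X/6-311+G(d,p)//B3LYP-D3(BJ)/def2-SVP, in electronic energy in the gas phase, raises the barrier, counted from the separated molecules, by 10.4 kcal/mol, and going from B3LYP-D3(BJ)/def2-SVP to PBE0-D3(BJ)/def2-SVP//B3LYP-D3(BJ)/def2-SVP, in electronic energy in the gas phase, lowers the barrier, counted from the separated molecules, by 2.8 kcal/mol. For the remaining method, going from B3LYP-D3(BJ)/def2-SVP to PBE0-D3(BJ)/def2-TZVP//B3LYP-D3(BJ)/def2-SVP, in electronic energy in the gas phase, moves the barrier, counted from the separated molecules, by 0.3 kcal/mol: the two values count as about the same.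

The surrounding medium comes last, with two continuum models for each of two solvents. At B3LYP-D3(BJ)/def2-SVP, in electronic energy, a conductor-like polarizable continuum model of acetonitrile in place of the gas phase raises the barrier, counted from the separated molecules, by 1.2 kcal/mol, and at B3LYP-D3(BJ)/def2-SVP, in electronic energy, the SMD (solvation model based on density) continuum model of acetonitrile in place of the gas phase raises the barrier, counted from the separated molecules, by 1.2 kcal/mol. At B3LYP-D3(BJ)/def2-SVP, in electronic energy, a conductor-like polarizable continuum model of toluene in place of the gas phase moves the barrier, counted from the separated molecules, by 0.7 kcal/mol: the two values count as about the same, and at B3LYP-D3(BJ)/def2-SVP, in electronic energy, the SMD (solvation model based on density) continuum model of toluene in place of the gas phase moves the barrier, counted from the separated molecules, by 0.7 kcal/mol: the two values count as about the same.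

Where does the step lead? The step has a reaction energy of -49.4 kcal/mol in electronic energy between the minima at the two ends of the path at ωB97M-V/def2-TZVP//B3LYP-D3(BJ)/def2-SVP in the gas phase. The path shows a reaction energy of -55.0 kcal/mol in electronic energy between the minima at the two ends of the path at B3LYP-D3(BJ)/def2-SVP in the gas phase.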